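Which bonds change in `CC(=O)N(C)[C:3]1=[C:1](C(F)(F)F)[O:2][C:10](=[O:9])[C:7]1=[O:6]>>CC(=O)N(C)[C:3]([C:1](C(F)(F)F)=[O:2])=[C:7]=[O:6].[C-:10]#[O+:9]`, and what stands at the reacting atoms on each side? No bond has to be made between a new pair of atoms, and two have to break, O2-C10 and C10-C7. As drawn, from left to right, this step is a loss of carbon monoxide from a furan-2,3-dione to an alpha-oxoketene. The reactant `CC(=O)N(C)[C:3]1=[C:1](C(F)(F)F)[O:2][C:10](=[O:9])[C:7]1=[O:6]` holds a five-membered ring of four carbons and one oxygen. Within that ring C10 is bonded to O2 and C7 and carries O9 as a carbonyl oxygen, C7 carries O6 as a second carbonyl oxygen and is bonded to C3, and C3 is joined to C1 by the ring's double bond. C1 stands between O2 and C3 and carries a trifluoromethyl group. C3 carries a nitrogen, and that nitrogen bears a methyl group and an acetyl group. On the product side stand two molecules. One is carbon monoxide, `[C-:10]#[O+:9]`, made of C10 and O9 alone, with a formal negative charge on C10 and a formal positive charge on O9. The other is the open-chain `CC(=O)N(C)[C:3](=[C:7]=[O:6])[C:1](=[O:2])C(F)(F)F`, which holds no ring. With C10 gone, O2 is bonded to C1 alone, and O2-C1 rises to a double bond, a ketone carbonyl beside the trifluoromethyl group. C3-C1 drops to a single bond. C7-C3 rises to a double bond, and C7 now has two neighbours, C3 and O6, in the cumulated chain of the ketene unit. C10-O9, a double bond on the reactant side, is a triple bond in carbon monoxide. C3 is bonded to three neighbours on the product side: the amide nitrogen, the ketone carbon C1 and the ketene carbon C7. Reaction energies are differences between the separate, relaxed molecules of the two sides; electronic energies in the gas phase are used throughout; both levels are run on one set of geometries, from B3LYP-D3(BJ)/def2-SVP. At B3LYP/def2-SVP this step's reaction energy is 18.1 kcal/mol; at B3LYP-D3(BJ)/def2-SVP it is 21.0 kcal/mol, a shift of +2.9 kcal/mol. In this class, with 350 steps counted, the shift has a median of +3.0 kcal/mol, eight of ten from +2.6 kcal/mol to +3.2 kcal/mol; this step is among those counted and lies inside that span. Given a further step of the class, the estimate of the reaction energy at B3LYP-D3(BJ)/def2-SVP is the value at B3LYP/def2-SVP plus 3.0 kcal/mol, allowing 0.4 kcal/mol, as far as that span reaches from the median; that margin is on the change of level alone. Worked on this step, 18.1 kcal/mol plus 3.0 kcal/mol makes 21.1 kcal/mol, where B3LYP-D3(BJ)/def2-SVP gives 21.0 kcal/mol, a gap of 0.1 kcal/mol, inside the margin. B3LYP-D3(BJ)/def2-SVP puts this step's reaction energy too high: on the same geometries ωB97M-V/def2-TZVP gives +13.7 kcal/mol.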